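In the reaction `[CH:1]#[CH:6].Cl[B:8](c1ccccc1)[Cl:9]>>Cl[B:8](c1ccccc1)/[CH:1]=[CH:6]\[Cl:9]`, C1-B8 forms, C6-Cl9 forms and B8-Cl9 breaks. The step drawn here, read from left to right, is a haloboration of an alkyne, boron and the halogen adding to one side over four centres. The alkyne is ethyne, `[CH:1]#[CH:6]`, whose two carbons, C1 and C6, are joined by a triple bond and carry one hydrogen each. The two ends of this molecule are alike as drawn, so the labels serve only to tell which carbon ends up on boron and which on chlorine. The boron compound is dichloro(phenyl)borane, `Cl[B:8](c1ccccc1)[Cl:9]`, in which B8 carries a phenyl ring, the labelled chlorine Cl9 and a second, unlabelled chlorine. Cl9 passes from B8 to C6, and C1 takes its place on B8. The product is `Cl[B:8](c1ccccc1)/[CH:1]=[CH:6]\[Cl:9]`, an alkene in which C1-C6, a triple bond in ethyne, is drawn as a double bond. In this product C1 bears one hydrogen and B8, while C6 bears one hydrogen and Cl9. B8 is bonded to C1, the phenyl ring and the unlabelled chlorine. The double bond is drawn with B8 and Cl9 cis to each other. Every structure stays as optimised in the gas phase; a solvent model changes the energy alone; each barrier stands above the separated molecules; every barrier here is an electronic energy at B3LYP-D3(BJ)/def2-SVP. In the gas phase this step's barrier is 19.3 kcal/mol; in a conductor-like polarizable continuum model of toluene it is 18.0 kcal/mol; the shift with the change of medium is -1.3 kcal/mol. Looking at all 87 counted steps of this class, eight of ten shifts lie from -3.0 kcal/mol to -0.9 kcal/mol, around a median of -1.9 kcal/mol; this step, itself counted, lies within that span. With a further step of the class in view, the barrier in the gas phase less 1.9 kcal/mol serves as the estimate of the one in the conductor-like model of toluene, plus or minus 1.1 kcal/mol, the farthest that the span runs from its median; the margin is as wide as the shift scatters in the class and says nothing of a model's accuracy; with 1.1 kcal/mol of margin on 1.9 kcal/mol, eight cases of ten share the sign of the shift, while its size runs from -3.0 kcal/mol to -0.9 kcal/mol: which way is settled, how far is not. Taking this step as the case, 19.3 kcal/mol less 1.9 kcal/mol is 17.4 kcal/mol, beside 18.0 kcal/mol computed in the conductor-like model of toluene; the gap, 0.6 kcal/mol, lies inside the margin; with nothing taken off the gap would be 1.3 kcal/mol.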